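A: Here is the step: `O=C(c1cc(F)c(OC[CH:4]=[CH2:6])[c:8]c1)n1ccc2cccnc21>>O=C(c1cc(F)c2[c:8](c1)[C@H:4]([CH2:6])CO2)n1ccc2cccnc21`. C8 is a ring carbon with an open valence. It sits next to the ring carbon that bears the ether oxygen, and a fluorine stands on the other side of that carbon. A methylene joins the oxygen to C4, the inner alkene carbon, and C6 is the alkene's outer carbon.

B: Which bonds change?

A: One bond forms, C4-C8, and C6-C4 becomes single. In the product, C6 is a methylene end that carries the open valence.

B: And what kind of step is it?

A: The step is an attack of an aryl radical on an allyl group that closes a five-membered ring.

B: What would one expect from the structures?

A: The forecaster reasoned that the aryl radical would be very reactive. It argued that the step should be strongly exothermic, so the transition state should come early. The forecaster thought that bending the short tether would cost some energy. It expected the reactivity of the radical to set the barrier, with the tether adding only a little. An early transition state should leave the forming C4-C8 bond at a length typical of aryl radical additions to alkenes, and the tether should shorten it slightly.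

B: How far apart are the two carbons?

A: The computed saddle point has C4-C8 of length 2.33 Å in the transition state, beside C4-C8 of length 1.52 Å in the path's last minimum. The blind guess of 2.29 Å for C4-C8 at the transition state turned out 0.04 Å too short.

B: And the alkene bond?

A: The computation yields C6-C4 of length 1.32 Å at the path's start, a C6-C4 distance of 1.34 Å at the saddle point and a C6-C4 distance of 1.48 Å at the product end.

B: How high is the climb?

A: Gas-phase electronic energy is meant, counted from the minimum at the start of the path. Structures and energies were taken from a neural network potential named OrbMol v2. The closure has a 2.2 kcal/mol barrier. The blind forecast of 6.0 kcal/mol for the barrier lay 3.8 kcal/mol too high. The path started from one initial conformer.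

B: And the overall energy change?

A: The step closes with a -33.9 kcal/mol reaction energy, from start to end of the path. The potential imitates ωB97M-V/def2-TZVPD.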